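In `C[N@@H+:3](c1ccc(F)cc1)[BH3-:8]` the nitrogen N3 carries a methyl group, a phenyl ring with fluorine in the para position, the hydrogen H3 and the boron atom B8, and B8 carries three hydrogens, one of them H8. As drawn, N3 has a formal positive charge and B8 a formal negative charge. The second partner, `[CH2:9]=[O:2]`, has C9 doubly bonded to O2, with two hydrogens on C9. The reaction as drawn is `C[N@@H+:3](c1ccc(F)cc1)[BH3-:8].[CH2:9]=[O:2]>>C[N:3](c1ccc(F)cc1)[BH2:8].[CH3:9][OH:2]`. As drawn, from left to right, this step is a transfer of two hydrogens from an amine borane to a carbonyl group. Two bonds form, H3-O2 and H8-C9, and two break, H3-N3 and B8-H8. H3 passes from N3 to O2 and H8 from B8 to C9, so one hydrogen goes to each end of the carbonyl group. C9-O2 drops to a single bond. Neither N3 nor B8 bears a formal charge in `C[N:3](c1ccc(F)cc1)[BH2:8]`, and `[CH3:9][OH:2]` holds the former H8 on C9 and the former H3 on O2. Open are the place of the transition state on the path, the height of the climb and the order of the bond changes.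

Throughout, bond orders are Wiberg bond orders in the IAO basis. The setting, unless another is named: electronic energy, B3LYP-D3(BJ)/def2-SVP, the gas phase, with a barrier measured from the complex of the two partners. The atoms to watch are H8 and H3: 1% of the way along the stretch of the path in which the bonds change, the electronic energy at B3LYP-D3(BJ)/def2-SVP in the gas phase lies 4.5 kcal/mol above the complex of the two partners; H3-O2 measures 1.73 Å (bond order 0.08), H8-C9 measures 2.06 Å (0.07), H3-N3 measures 1.03 Å (0.80), B8-H8 measures 1.24 Å (0.89). Where on this stretch does the transition state lie? The transition state comes at 42% of the stretch of the path in which the bonds change. How high is the climb to it? The climb comes out as an 8.0 kcal/mol barrier above the complex of the two partners, in electronic energy at B3LYP-D3(BJ)/def2-SVP in the gas phase. Beside it stands a 12.6 kcal/mol barrier above the complex of the two partners, in electronic energy at ωB97M-V/def2-TZVP//B3LYP-D3(BJ)/def2-SVP in the gas phase. How far have the four bonds come at the transition state? Early or late is judged here by the bond orders: on average the four forming and breaking bonds have come 35% of their way at the transition state (early under 40%, late over 60%), which makes it early; the place on the way, in per cent of the stretch, is a second measure. The path runs in one stage.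

Do the bonds change together or one after the other? Along the path H3-O2 and H3-N3 change together. And how do the bonds at H8 stand against H3-N3 at the transition state? H8-C9 is further along than H3-N3 at the transition state, and at the transition state, H3-N3 is less advanced than B8-H8.

Attention then turns to O2 and C9, the atoms that receive H3 and H8: 98% of the way along the stretch of the path in which the bonds change, the electronic energy at B3LYP-D3(BJ)/def2-SVP in the gas phase lies 15.8 kcal/mol below the complex of the two partners; H3-O2 measures 0.97 Å (bond order 0.80), H8-C9 measures 1.11 Å (0.91), H3-N3 measures 1.87 Å (0.07), B8-H8 measures 2.05 Å (0.05). The path goes on beyond the point at 98% of that stretch: the energy there is still 6.3 kcal/mol above the minimum at the product end of the path. The calculation arrives at a reaction energy that comes to -22.1 kcal/mol between the minima at the two ends of the path, in electronic energy at B3LYP-D3(BJ)/def2-SVP in the gas phase.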